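Let us read the two drawings before anything else. The hydrogen member is `[H]/N=[CH:3]/[C:9](O)=[CH:6]\O`, the amino member is `[H]/N=[CH:3]/[C:9](O)=[C:6](/N)O`. In both, H3 sits on C3, the carbon that is doubly bonded to nitrogen. C3 is bonded to C9, which bears a hydroxyl group, and C9 is doubly bonded to C6, which bears a hydroxyl group of its own. The one thing we change is the other group on C6: a hydrogen in one drawing, an amino group in the other. C6 is the atom that receives H3, so the change sits directly on a reacting atom.

Now the products, `N=[C:3]=[C:9](O)[CH2:6]O` and `N=[C:3]=[C:9](O)[CH:6](N)O`. Between the drawings C3-H3 breaks and C6-H3 forms. C9-C6 drops to a single bond, and C9-C3 rises to a double bond. The reacting atoms H3, C3, C9 and C6 form a ring of four atoms at the transition state.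

What would one say from the structures alone? The forecaster mistakenly thought that the imine nitrogen could take up the electron pair that H3 gives up, a pair that in fact lies orthogonal to the imine π bond, and reasoned from this that H3 would have protic character. It reasoned that C6 should then become electron-deficient as its double bond to C9 is given up. An amino group was thought to be a stronger donor than the hydroxyl group, and its lone pair should soften that deficiency. The forecaster thought that the amino group would also stabilise the reactant, and that this should trim the advantage without reversing it. It expected the amino member to have the lower barrier, by a margin of its own guessing.

Before we write an energy on the board, our convention: unless something else is named, an energy here is an electronic energy at B3LYP-D3/TZVP in the gas phase, and a barrier is counted from the reactant as the data set optimised it on its own. The energies are the RGD1 data set's own, at B3LYP-D3/TZVP; the set assigned each saddle point to its reaction with a trained classifier and reports no path followed from any of them at a DFT level; bond orders and charges are ours, at B3LYP-D3(BJ)/def2-SVP on the data set's geometries. On which of the two barriers stands where, the blind forecast that the amino member would have the lower barrier holds: the barrier in electronic energy at B3LYP-D3/TZVP in the gas phase (above the reactant as the data set optimised it on its own) for the hydrogen member, 73.9 kcal/mol, is higher than that for the amino member, 72.2 kcal/mol. As a difference, the barrier in electronic energy at B3LYP-D3/TZVP in the gas phase (above the reactant as the data set optimised it on its own) of the amino member lies 1.7 kcal/mol below that of the hydrogen member. For the size of that gap, the blind forecast of 4.0 kcal/mol for the gap by which the amino member would lie below the other, both barriers taken in electronic energy at B3LYP-D3/TZVP in the gas phase (above the reactant as the data set optimised it on its own), came out 2.3 kcal/mol too large.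

Next we set the two saddle points side by side. The group we changed stands on C6, and we ask about C6-H3: the two members are about the same in the C6-H3 distance and the share of its change in bond order that C6-H3 has made, all at the transition state. Then the bond at the other corner of the ring, where C3-H3 at the transition state of the hydrogen member, 1.38 Å, is shorter than that bond at the transition state of the amino member, 1.43 Å. A word on terms: by bond order is meant the Wiberg bond order in the IAO basis, at B3LYP-D3(BJ)/def2-SVP on the data set's geometries. On that measure C3-H3 has made 49% of its change in bond order at the transition state of the hydrogen member, and C3-H3 has made 54% of its change in bond order at the transition state of the amino member. As for position, the transition state is central in both members. That leaves the product side, where the reaction energy in electronic energy at B3LYP-D3/TZVP in the gas phase (between the molecules of the two sides, each as the data set optimised it on its own) for the hydrogen member, 16.2 kcal/mol, is lower than that for the amino member, 21.9 kcal/mol.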